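We start with the ring in which the bonds change, and to see it we need the step on the board: `CS[C:9]([O:7][C@@H:8](CC(F)(F)F)[CH2:3]C)=[S:5]>>C/[CH:3]=[CH:8]/CC(F)(F)F.CS[C:9](=[O:7])[SH:5]`. Six atoms make up that ring at the transition state: H3, C3, C8, O7, C9 and S5. The step drawn here, read from left to right, is a Chugaev elimination.

Let us walk round the drawing. In the reactant, O7 links C8 to C9, and C9 also carries S5 as a double-bonded sulfur and a methylthio group. C8 bears a methylene group that ends in the trifluoromethyl group. Its neighbour C3 bears a methyl group and H3.

Now we read off the changes. The H3-S5 bond forms. The H3-C3 bond breaks, and the C8-O7 bond breaks too. C3-C8 rises to a double bond, which gives the alkene on the product side. O7-C9 rises to a double bond and C9-S5 drops to a single bond, so the second product holds O7, C9 and S5 in one fragment, with the former H3 now on S5.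

Three questions stand open. How high does this saddle point lie? Does its height stay one number when we change the level of theory on the same geometries? And where does the step end in energy?

We need a convention before any number: energies are given in electronic energy at ωB97M-V/def2-TZVP//B3LYP-D3(BJ)/def2-SVP in the gas phase and a barrier is counted from the reactant at its lowest located minimum, unless something else is named. With that agreed, the calculation gives a barrier of 43.1 kcal/mol in electronic energy above the reactant at its lowest located minimum at ωB97M-V/def2-TZVP//B3LYP-D3(BJ)/def2-SVP in the gas phase.

Now the same geometries go through other levels, so only the energy evaluation differs. Side by side, the barrier in electronic energy above the reactant at its lowest located minimum in the gas phase, always with the saddle point and the minima on both sides as optimised at B3LYP-D3(BJ)/def2-SVP, comes to 38.4 kcal/mol at B3LYP-D3(BJ)/def2-SVP, 40.8 kcal/mol at PBE0-D3(BJ)/def2-SVP, 44.6 kcal/mol at ωB97X-D/def2-SVP and 43.1 kcal/mol at ωB97M-V/def2-TZVP. We read each shift against the level that produced the geometries. For the first comparison, going from B3LYP-D3(BJ)/def2-SVP to PBE0-D3(BJ)/def2-SVP//B3LYP-D3(BJ)/def2-SVP, in electronic energy in the gas phase, raises the barrier, counted from the reactant at its lowest located minimum, by 2.4 kcal/mol. For the second, going from B3LYP-D3(BJ)/def2-SVP to ωB97X-D/def2-SVP//B3LYP-D3(BJ)/def2-SVP, in electronic energy in the gas phase, raises the barrier, counted from the reactant at its lowest located minimum, by 6.2 kcal/mol.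

That leaves the far end of the path. The path shows a reaction energy that comes to 7.8 kcal/mol in electronic energy between the minima at the two ends of the path at B3LYP-D3(BJ)/def2-SVP in the gas phase. The step ends with a reaction energy that comes to 6.9 kcal/mol in electronic energy between the minima at the two ends of the path at ωB97M-V/def2-TZVP//B3LYP-D3(BJ)/def2-SVP in the gas phase.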